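Two bonds to track in `C[C:8](=[NH:2])[O:1][CH2:7]/[CH:4]=[CH:9]/c1cccnc1>>C[C:8]([NH:2][C@@H:9](c1cccnc1)[CH:4]=[CH2:7])=[O:1]`: N2-C9 forms and O1-C7 breaks. Reading the left side: C8 carries the methyl group, a double bond to N2 and a single bond to O1. O1 is joined to the methylene carbon C7, C7 sits on C4, and C4 is double-bonded to C9, which carries the pyridine ring. On the right, N2 sits on C9, and C8 has the methyl group, N2 and a double bond to O1. C4 has a double bond to C7, which ends the chain as a terminal methylene. The drawn double bonds move as well: C8-O1 rises to a double bond, C7-C4 rises to a double bond, N2-C8 drops to a single bond, and C4-C9 drops to a single bond. C9 goes from an alkene carbon to a stereocentre holding N2, C4, hydrogen and the pyridine ring.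

As drawn, from left to right, this step is a [3,3]-sigmatropic rearrangement of an allylic imidate to an amide (the Overman type).

At the saddle point the reacting atoms form a ring of six atoms, and its shape is a chair. The saddle point and the minima on both sides were optimised at B3LYP-D3(BJ)/def2-SVP in the gas phase. Every other level in these notes is a single point on those structures. Open questions: how high is the barrier at the geometry's own level, what does each other level give for this same saddle point, and how far does each of those numbers sit from the first?

Convention for all of this: unless the sentence names something else, read every energy as electronic energy at B3LYP-D3(BJ)/def2-SVP in the gas phase and every barrier as measured from the reactant at its lowest located minimum. The geometry's own level has a barrier of 37.2 kcal/mol at B3LYP-D3(BJ)/def2-SVP in the gas phase, in electronic energy, above the reactant at its lowest located minimum. Single points next, beginning with the pair whose names differ only in the basis set. One of them has a barrier of 39.6 kcal/mol at B3LYP/6-31G(d)//B3LYP-D3(BJ)/def2-SVP in the gas phase, in electronic energy, above the reactant at its lowest located minimum. Its partner comes to a barrier of 41.1 kcal/mol at B3LYP/def2-SVP//B3LYP-D3(BJ)/def2-SVP in the gas phase, in electronic energy, above the reactant at its lowest located minimum. Then two levels on one basis set, one functional after the other. The calculation puts the first at a barrier of 39.0 kcal/mol at PBE0-D3(BJ)/def2-TZVP//B3LYP-D3(BJ)/def2-SVP in the gas phase, in electronic energy, above the reactant at its lowest located minimum. The second has a barrier of 41.2 kcal/mol at ωB97M-V/def2-TZVP//B3LYP-D3(BJ)/def2-SVP in the gas phase, in electronic energy, above the reactant at its lowest located minimum.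

Now the two ends of the path, product against reactant, in the same order of levels. The geometry's own level has a -14.6 kcal/mol reaction energy at B3LYP-D3(BJ)/def2-SVP in the gas phase, in electronic energy, between the reactant and the product, each at its lowest located minimum. For the pair comes a -10.3 kcal/mol reaction energy at B3LYP/6-31G(d)//B3LYP-D3(BJ)/def2-SVP in the gas phase, in electronic energy, between the reactant and the product, each at its lowest located minimum. Beside it stands a -11.7 kcal/mol reaction energy at B3LYP/def2-SVP//B3LYP-D3(BJ)/def2-SVP in the gas phase, in electronic energy, between the reactant and the product, each at its lowest located minimum. The two levels on one basis set have a -13.4 kcal/mol reaction energy at PBE0-D3(BJ)/def2-TZVP//B3LYP-D3(BJ)/def2-SVP in the gas phase, in electronic energy, between the reactant and the product, each at its lowest located minimum. The second of these has a -13.8 kcal/mol reaction energy at ωB97M-V/def2-TZVP//B3LYP-D3(BJ)/def2-SVP in the gas phase, in electronic energy, between the reactant and the product, each at its lowest located minimum.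

Back to the barrier, for the shifts against the geometry's own level, again in the same order. For the pair, going from B3LYP-D3(BJ)/def2-SVP to B3LYP/6-31G(d)//B3LYP-D3(BJ)/def2-SVP, in electronic energy in the gas phase, raises the barrier, counted from the reactant at its lowest located minimum, by 2.4 kcal/mol. Its partner next: going from B3LYP-D3(BJ)/def2-SVP to B3LYP/def2-SVP//B3LYP-D3(BJ)/def2-SVP, in electronic energy in the gas phase, raises the barrier, counted from the reactant at its lowest located minimum, by 3.9 kcal/mol. On the shared basis set, going from B3LYP-D3(BJ)/def2-SVP to PBE0-D3(BJ)/def2-TZVP//B3LYP-D3(BJ)/def2-SVP, in electronic energy in the gas phase, raises the barrier, counted from the reactant at its lowest located minimum, by 1.8 kcal/mol. For the remaining level, going from B3LYP-D3(BJ)/def2-SVP to ωB97M-V/def2-TZVP//B3LYP-D3(BJ)/def2-SVP, in electronic energy in the gas phase, raises the barrier, counted from the reactant at its lowest located minimum, by 4.0 kcal/mol.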